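`CCCc1ccc(/[N:9]=[CH:7]/[C:4](C)=[N+:5]=[N-:1])cc1`

A para-propylphenyl group sits on N9 and a methyl group on C4 in the step `CCCc1ccc(/[N:9]=[CH:7]/[C:4](C)=[N+:5]=[N-:1])cc1>>CCCc1ccc(-[n:9]2[cH:7][c:4](C)[n:5][n:1]2)cc1`. As drawn, from left to right, this step is a ring closure of an alpha-diazoimine to a 1,2,3-triazole. On the left stands an open chain of five atoms, N9, C7, C4, N5 and N1, with the aryl group at one end and the terminal nitrogen N1 at the other. N9 and C7 are joined by a double bond, the imine unit of the molecule. C7 carries one hydrogen and has a single bond to C4. C4 is the diazo carbon: it bears the methyl group and has a double bond to N5, and N5 has a double bond to N1. The drawing places a formal positive charge on N5 and a formal negative charge on N1, and N1 has no further substituent. On the right stands a neutral five-membered ring, a triazole, with no formal charges on any atom. Its atoms run N9, C7, C4, N5, N1 and back to N9. The aryl group stands on a ring nitrogen, and the methyl group on a ring carbon. The three nitrogens lie next to one another, with N1 in the middle, bonded to both N9 and N5. The new bond is N9-N1, which joins the two ends of the chain and closes the ring. One bond forms as drawn and none breaks. With the ring written in localised double bonds, N9-C7 and C4-N5 drop to single bonds and C7-C4 rises to a double bond. Reaction energies are differences between the minima at the two ends of the path; both levels are run on one set of geometries, from B3LYP-D3(BJ)/def2-SVP; electronic energies in the gas phase are used throughout. The reaction energy of this step is -21.4 kcal/mol at B3LYP-D3(BJ)/def2-SVP, -26.7 kcal/mol at ωB97M-V/def2-TZVP, a shift of -5.3 kcal/mol. In this class, with 38 steps counted, the shift has its median at -5.1 kcal/mol; -5.4 kcal/mol to -4.7 kcal/mol holds eight of ten; among those counted, this step lies inside that span. On a further step of the class, take 5.1 kcal/mol off its reaction energy at B3LYP-D3(BJ)/def2-SVP to estimate the one at ωB97M-V/def2-TZVP, usually to within 0.4 kcal/mol, that span's farthest reach from its median; what the margin covers is the shift's spread among the counted steps, not the error of either level. Worked on this step, -21.4 kcal/mol less 5.1 kcal/mol makes -26.5 kcal/mol; the value computed at ωB97M-V/def2-TZVP is -26.7 kcal/mol, 0.2 kcal/mol away, inside the margin.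

How often such an estimate holds was counted on some computed cases of the class; for further cases it may hold less often.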